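You ask: one saddle point can carry several numbers, so which of them is "the barrier" of this step?

Let us take it slowly, starting with the step as drawn: `F[C:6]([CH:7]=[CH2:4])=[CH2:5].c1coc(C[CH:3]=[O:2])c1>>F[C:6]1=[CH:7][CH2:4][C@H:3](Cc2ccco2)[O:2][CH2:5]1`. In the first molecule, fluorine sits on C6, which is bonded to C5 and C7. C5 and C4 are methylene ends, and C7 carries one hydrogen. In the second molecule, C3 is the aldehyde carbon, doubly bonded to O2, and it carries a methylene group that leads to a furan ring. Two bonds form, C4-C3 and C5-O2, and a ring of six atoms closes. C7-C6 rises to a double bond, while C4-C7, C6-C5 and C3-O2 each drop to a single bond.

The step drawn here, read from left to right, is a hetero-Diels-Alder reaction of a diene with a heterodienophile.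

The forecaster reasoned that this carbonyl would be a poor partner, since its carbon carries only an alkyl group with a furan on it. The forecaster thought the fluorine would withdraw inductively and donate weakly. It reasoned that the frontier-orbital gap would stay large. The forecaster concluded that the step should have a fairly ordinary uncatalysed barrier in electronic energy. For the reaction energy, the forecaster reasoned that pi bonds would be traded for two sigma bonds and a new carbon-carbon pi bond in the ring. The forecaster argued that the strong carbon-oxygen pi bond should make the step less exothermic than an all-carbon cycloaddition. It expected a moderately downhill step in electronic energy.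

Now we need a convention before any number can mean something. What follows is electronic energy at ωB97M-V/def2-TZVP on geometries from B3LYP-D3(BJ)/def2-SVP in the gas phase, with each barrier counted from the separated molecules, wherever nothing else is named. The calculation finds a 26.7 kcal/mol barrier in electronic energy above the separated molecules at ωB97M-V/def2-TZVP//B3LYP-D3(BJ)/def2-SVP in the gas phase. As for that height, the blind forecast of 30.0 kcal/mol for the barrier in electronic energy above the separated molecules at ωB97M-V/def2-TZVP//B3LYP-D3(BJ)/def2-SVP in the gas phase turned out 3.3 kcal/mol too high.

Now we move from one kind of energy to the next. Zero-point energy comes in first, and the step then has a 28.7 kcal/mol barrier in electronic energy with zero-point energy above the separated molecules at ωB97M-V/def2-TZVP//B3LYP-D3(BJ)/def2-SVP in the gas phase.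

The enthalpy of activation is the enthalpy of the saddle point minus that of the separated molecules, which counts the electronic energy, the zero-point energy, the thermal energy and the pressure-volume term. For this quantity the step has a 27.7 kcal/mol barrier in enthalpy above the separated molecules at ωB97M-V/def2-TZVP//B3LYP-D3(BJ)/def2-SVP in the gas phase.

Free energy is the next kind, and here the step has a 42.1 kcal/mol barrier in free energy (harmonic, 1 atm) above the separated molecules at ωB97M-V/def2-TZVP//B3LYP-D3(BJ)/def2-SVP in the gas phase. Going from electronic energy to free energy (harmonic, 1 atm) at B3LYP-D3(BJ)/def2-SVP in the gas phase raises the barrier, counted from the separated molecules, by 15.4 kcal/mol. Treating the low modes after Grimme gives a 42.7 kcal/mol barrier in free energy (low modes after Grimme, 1 atm) above the separated molecules at ωB97M-V/def2-TZVP//B3LYP-D3(BJ)/def2-SVP in the gas phase.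

The standard state comes last. The harmonic treatment then gives a 40.2 kcal/mol barrier in free energy (harmonic, 1 M) above the separated molecules at ωB97M-V/def2-TZVP//B3LYP-D3(BJ)/def2-SVP in the gas phase. With the low modes after Grimme, the step has a 40.8 kcal/mol barrier in free energy (low modes after Grimme, 1 M) above the separated molecules at ωB97M-V/def2-TZVP//B3LYP-D3(BJ)/def2-SVP in the gas phase.

Where does the step lead? The path ends with a -21.1 kcal/mol reaction energy in electronic energy between the minima at the two ends of the path at B3LYP-D3(BJ)/def2-SVP in the gas phase. The same path has a -23.3 kcal/mol reaction energy in electronic energy between the minima at the two ends of the path at ωB97M-V/def2-TZVP//B3LYP-D3(BJ)/def2-SVP in the gas phase. The step comes to a -28.2 kcal/mol reaction energy in electronic energy between the separate, relaxed molecules of the two sides at ωB97M-V/def2-TZVP//B3LYP-D3(BJ)/def2-SVP in the gas phase. The blind forecast of -24.0 kcal/mol for the reaction energy in electronic energy between the separate, relaxed molecules of the two sides at ωB97M-V/def2-TZVP//B3LYP-D3(BJ)/def2-SVP in the gas phase turned out 4.2 kcal/mol too high.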